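`CC/[N:9]=[CH:6]/[CH:8]=[CH:3]\[O:4][C:1](C)=O>>CC[N:9](/[CH:6]=[CH:8]\[CH:3]=[O:4])[C:1](C)=O`

`C[C:1](=O)[O:4]/[CH:3]=[CH:8]\[CH:6]=[N:9]\c1cccc(Cl)c1>>C[C:1](=O)[N:9](c1cccc(Cl)c1)/[CH:6]=[CH:8]\[CH:3]=[O:4]`

The two reactions shown share their class: either one, taken from left to right as drawn, is a 1,5-shift of an acyl group from oxygen to nitrogen.

The single change between the two structures is the group on N9: an ethyl group in the ethyl member, a 3-chlorophenyl group in the 3-chlorophenyl member. On the left-hand side of each reaction stands an imine, with N9 at one end of an open chain through C6, C8 and C3 to O4, and O4 carrying an acetyl group through its carbonyl carbon C1. On the right-hand side stands an amide with an aldehyde at the end of the same chain: the acetyl group is bonded through C1 to N9, and O4 is the aldehyde oxygen on C3. For both members, N9-C1 forms and O4-C1 breaks. C6-C8 rises to a double bond, C3-O4 rises to a double bond, N9-C6 drops to a single bond, and C8-C3 drops to a single bond. The varied group stands on N9 on both sides, and N9 is one of the atoms whose bonds change. On the left-hand side N9 holds that group and its double bond to C6; on the right-hand side it holds that group, C6 and C1. In the ethyl member a methylene carbon is the atom bonded to N9, with the methyl carbon one bond beyond it. In the 3-chlorophenyl member a ring carbon is bonded to N9, and the chlorine stands on the ring carbon two bonds from that atom.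

The four reaction energies are electronic energies, computed for the gas phase; both reaction energies are defined alike: the difference between the reactant and the product, each at its lowest located minimum, with the left-hand side subtracted; a difference of 1.0 kcal/mol or less is too close to call; above that, the lower reaction energy is the more negative or less positive one; structures are not part of the comparison: reactants and products are those optimised at B3LYP-D3(BJ)/def2-SVP for both levels. The ethyl member's reaction energy at B3LYP/def2-SVP amounts to -3.8 kcal/mol, the 3-chlorophenyl member's to 3.7 kcal/mol; the difference comes to 7.5 kcal/mol, and the lower value belongs to the ethyl member. At B3LYP-D3(BJ)/def2-SVP the ethyl member shows a reaction energy of -7.8 kcal/mol, the 3-chlorophenyl member one of -1.5 kcal/mol: a difference of 6.3 kcal/mol, and the ethyl member lies lower. The difference, the 3-chlorophenyl member's reaction energy less the ethyl member's, is what a formal exchange would cost or give: the 3-chlorophenyl member's reaction forwards together with the ethyl member's backwards. Putting B3LYP-D3(BJ)/def2-SVP in place of B3LYP/def2-SVP shifts the ethyl member's reaction energy by -4.0 kcal/mol and the 3-chlorophenyl member's by -5.2 kcal/mol; the difference reads +7.5 kcal/mol at B3LYP/def2-SVP and +6.3 kcal/mol at B3LYP-D3(BJ)/def2-SVP and so changes by 1.2 kcal/mol. The count for this class covers 170 pairs built from 149 reactions: a reaction energy shifts by 2.9 kcal/mol in the median, a difference by 0.6 kcal/mol (sizes only); eight in ten differences change by 2.2 kcal/mol at most; ranking is possible at B3LYP/def2-SVP for 112 pairs: at B3LYP-D3(BJ)/def2-SVP the ranking comes out the same in 101, opposite in none, too close to call in 11; this pair is part of that count. If a further pair from the class is to be judged, the difference at B3LYP/def2-SVP is kept as the estimate at B3LYP-D3(BJ)/def2-SVP, with 2.2 kcal/mol either way covering eight cases out of ten; the ranking is kept in 101 of 112 ranked pairs; single reaction energies are shifted at least twice as much, 2.9 kcal/mol against 0.6 kcal/mol in the median; the accuracy of either level is not what these counts test. The rule, applied to this pair, misses by 1.2 kcal/mol, within the 2.2 kcal/mol allowed; the ranking is the same both times: the ethyl member lies lower at B3LYP/def2-SVP and at B3LYP-D3(BJ)/def2-SVP.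

How often such an estimate holds was counted on some computed cases of the class; for further cases it may hold less often.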